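Start with the groups on the ring of `FC(F)(F)c1cccc([C:9]2=[CH:2][CH2:8][S:4][CH:3]=[CH:5]2)c1`. What do you have there? A six-membered ring that holds one sulfur, S4, and five carbons. What sits on C9? The aryl group, a benzene ring with a trifluoromethyl group in the meta position. And what sits next to S4? On one side C8, a methylene carbon with two hydrogens, and on the other C3, a ring carbon with one hydrogen. Walk round the ring from S4 in either direction and you reach C9 in three bonds, through C8 and C2 on one side and through C3 and C5 on the other. In this drawing the ring has two double bonds, C2-C9 and C5-C3.

Now look at the right-hand side, `FC(F)(F)c1cccc(/[C:9]([CH:2]=[CH2:8])=[CH:5]/[CH:3]=[S:4])c1`. The step drawn here, read from left to right, is a six-electron ring opening of a 2H-thiopyran, in which the bond from sulfur to the saturated ring carbon breaks, to an open-chain thiocarbonyl compound with a cis middle double bond.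

What has to change in the drawing? S4-C8 breaks. S4-C3 rises to a double bond, C8-C2 rises to a double bond and C9-C5 rises to a double bond. C2-C9 drops to a single bond and C5-C3 drops to a single bond. Read along the open chain and you meet C8, C2, C9, C5, C3 and S4 in a row, with the aryl group still on C9 and the methylene carbon C8 still holding its two hydrogens.

Now follow the path itself. The path runs in one stage. By bond order is meant the Wiberg bond order in the IAO basis, by charge the IAO charge. Barriers are counted from the minimum at the reactant end of the path; unless something else is named they are given in electronic energy, in the gas phase, at B3LYP-D3(BJ)/def2-SVP.

Keep your eye on S4-C8, the bond that breaks: at 25% of the stretch of the path in which the bonds change the electronic energy at B3LYP-D3(BJ)/def2-SVP in the gas phase is 15.2 kcal/mol above the minimum at the reactant end of the path, with S4-C8 at 2.20 Å (bond order 0.79).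

At which place has S4-C8 made half of its change? S4-C8 has made half of its change by 47% of the stretch of the path in which the bonds change.

And where does the transition state for breaking S4-C8 lie? The transition state lies at 68% of that stretch.

How high is the saddle point at which S4-C8 breaks? The calculation gives a barrier of 23.1 kcal/mol in electronic energy above the minimum at the reactant end of the path at B3LYP-D3(BJ)/def2-SVP in the gas phase. Beside it stands a barrier of 31.1 kcal/mol in electronic energy above the minimum at the reactant end of the path at ωB97M-V/def2-TZVP//B3LYP-D3(BJ)/def2-SVP in the gas phase.

Is this transition state for S4-C8 early or late? Early or late is judged here by the bond order: the breaking bond has come 77% of its way at the transition state (early under 40%, late over 60%), which makes it late; the place on the way, in per cent of the stretch, is a second measure.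

Back to S4-C8 once more: at 100% of the stretch of the path in which the bonds change the electronic energy at B3LYP-D3(BJ)/def2-SVP in the gas phase is 22.3 kcal/mol above the minimum at the reactant end of the path, with S4-C8 at 2.92 Å (bond order 0.12). For the step as a whole, you get a 21.4 kcal/mol reaction energy in electronic energy between the minima at the two ends of the path at B3LYP-D3(BJ)/def2-SVP in the gas phase.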